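`CC(=O)c1ccc(/[CH:2]=[S+:1]/[O-:5])cc1.CC(=O)[C:6]#[CH:7]`

Two bonds have to be made in this step, C2-C7 and O5-C6, and no bond has to be broken outright. The C2-S1 double bond drops to a single bond, and the C7-C6 triple bond drops to a double bond. The reaction as drawn is `CC(=O)c1ccc(/[CH:2]=[S+:1]/[O-:5])cc1.CC(=O)[C:6]#[CH:7]>>CC(=O)c1ccc([C@@H:2]2[S:1][O:5][C:6](C(C)=O)=[CH:7]2)cc1`. As drawn, from left to right, this step is a 1,3-dipolar cycloaddition of a sulfine (a thiocarbonyl oxide) to an alkyne.

In the sulfine `CC(=O)c1ccc(/[CH:2]=[S+:1]/[O-:5])cc1`, C2 carries one hydrogen and a benzene ring with an acetyl group in the para position. S1, with its formal positive charge, joins C2 to O5, which has the formal negative charge. In the alkyne `[CH:7]#[C:6]C(C)=O`, C6 carries a second acetyl group and C7 carries a hydrogen. The three atoms C2, S1 and O5 form one unit and the pair C7 and C6 the other: C2 bonds to C7, and O5 bonds to C6. The product `CC(=O)[C:6]1=[CH:7][C@H:2](c2ccc(C(C)=O)cc2)[S:1][O:5]1` holds a five-membered ring, made up of C2, S1, O5, C6 and C7 in that sequence, with a double bond between C6 and C7. Both formal charges are gone, and C2 is now a stereocentre that carries the benzene ring.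

Following the reaction means following the two distances C2-C7 and O5-C6. By bond order is meant the Wiberg bond order in the IAO basis, by charge the IAO charge. What follows is electronic energy at B3LYP-D3(BJ)/def2-SVP in the gas phase wherever nothing else is named, with each barrier counted from the complex of the two partners. Take the pair C2 and C7 and the pair O5 and C6: at 1% of the stretch of the path in which the bonds change the electronic energy at B3LYP-D3(BJ)/def2-SVP in the gas phase is 6.9 kcal/mol above the complex of the two partners, with C2-C7 at 2.58 Å (bond order 0.07), O5-C6 at 2.64 Å (0.04).

Where does the transition state lie on this stretch? The transition state comes at 36% of the stretch of the path in which the bonds change, and judged by how far the bond changes have come, the transition state is early. How high does it stand? The climb to it comes out as a 15.1 kcal/mol barrier in electronic energy above the complex of the two partners at B3LYP-D3(BJ)/def2-SVP in the gas phase. Beside this value stands a 21.9 kcal/mol barrier in electronic energy above the complex of the two partners at ωB97M-V/def2-TZVP//B3LYP-D3(BJ)/def2-SVP in the gas phase.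

Which of the two new bonds, C2-C7 or O5-C6, has come further at the transition state? At the transition state, C2-C7 is further along than O5-C6. Do the two bonds change together or one after the other? Along the path the bonds change in one stage, and along the path C2-C7 changes before O5-C6. C2-C7 is half changed at 41% of the stretch of the path in which the bonds change, and O5-C6 is half changed at 62% of that stretch.

The same four atoms, C2, C7, O5 and C6, are the ones to look at next. At 96% of the stretch of the path in which the bonds change the electronic energy at B3LYP-D3(BJ)/def2-SVP in the gas phase is 35.0 kcal/mol below the complex of the two partners, with C2-C7 at 1.55 Å (bond order 0.98), O5-C6 at 1.46 Å (0.96). At 96% of that stretch the path is not yet at its end: the energy there lies 22.0 kcal/mol above the minimum at the product end of the path. For the step as a whole, the calculation gives a reaction energy of -57.0 kcal/mol in electronic energy between the minima at the two ends of the path at B3LYP-D3(BJ)/def2-SVP in the gas phase. The def2-SVP basis is too small for the bonds of oxidised sulfur. B3LYP-D3(BJ)/def2-SVP puts this step's reaction energy too low: on the same geometries ωB97M-V/def2-TZVP gives -49.4 kcal/mol.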